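Look at `C=[CH:9][N:6](N)C[CH:3]=[C:8](O)O` the way the forecaster did, with nothing but the drawing. The forecaster pictured a vinyl group wandering from nitrogen to carbon while a small ring closes, all in one cyclic flow of electrons. The product it had before it was `C=[CH:9][C:8](O)(O)[C@H:3]1C[N:6]1N`.

What can you read off the two drawings yourself? N6 carries an amino group and the vinyl carbon C9. C3 is doubly bonded to C8, and C8 bears two hydroxyl groups. On the way to the product N6-C9 breaks, C8-C9 forms, and N6-C3 forms, so that a three-membered ring with one nitrogen appears in the product. C8-C3 drops to a single bond.

How did the forecaster get from there to numbers? The forecaster reasoned that the substituents would give little help. It reasoned that the amino group should make N6 somewhat readier to let the vinyl group go, but that the same group should unsettle the small ring being made. The forecaster judged C8 and the vinyl unit to be both rich in electrons (mistakenly for C8, whose hydroxyl groups make C3 the electron-rich end of the C8-C3 double bond), so it expected no matched polar encounter between them. The forecaster thought that the cost of closing the small ring and of giving up both conjugated double bonds would make the climb a large one, though it was mistaken about the double bonds: they are not conjugated with each other, and the vinyl one survives in the drawn product. For the geometry it expected the carbon-carbon contact to be still long at the saddle point, and it expected the ring-closing nitrogen-carbon contact to be the shorter of the two. The forecaster guessed a saddle point lying midway along the path.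

Now to the optimised saddle point, where the reacting atoms form a ring of four atoms. Start with the new carbon-carbon bond. Its partners stand at a C8-C9 distance of 1.65 Å at the transition state, against a C8-C9 distance of 1.52 Å at the product end of the path. On this length, the blind forecast of 2.20 Å for C8-C9 at the transition state is 0.55 Å longer than the calculated value.

What about the ring closure? Here the structure has an N6-C3 distance of 1.77 Å, and the finished ring has an N6-C3 distance of 1.45 Å at the product end of the path. The blind forecast of 2.00 Å for N6-C3 at the transition state is 0.23 Å longer than the calculated value. The guess that N6-C3 would be shorter than C8-C9 at the saddle point does not hold.

And the bond that has to go? You find an N6-C9 distance of 1.55 Å, coming from an N6-C9 distance of 1.37 Å at the reactant end of the path. The saddle point carries a single imaginary frequency of 379i cm-1, and of the stretching of the three forming and breaking bonds in the imaginary mode, N6-C3 makes up 88%.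

Lengths are one measure; how far has each bond really come? A word on the measure: the bond orders are of Wiberg's kind, in the IAO basis and the charges are IAO charges, at B3LYP-D3(BJ)/def2-SVP. By that measure C8-C9 has covered 78% of the way to its product bond order at the transition state, and N6-C3 has covered 60% of the way to its product bond order. For the breaking bond, N6-C9 has covered 33% of the way to its product bond order. Over all of them, the three forming and breaking bonds have made 57% of their change in bond order on average. As to where on the path this places the saddle point, the blind forecast that the transition state would be central holds: this is a central transition state.

That leaves the energies, and you need a convention for them: what follows is electronic energy at M06-2X/def2-TZVP on geometries from B3LYP-D3(BJ)/def2-SVP in the gas phase wherever nothing else is named, with each barrier counted from the minimum at the reactant end of the path. Between the two ends the calculation gives a 12.6 kcal/mol reaction energy in electronic energy between the minima at the two ends of the path at M06-2X/def2-TZVP//B3LYP-D3(BJ)/def2-SVP in the gas phase. How high is the climb? Other functionals first: one finds a 78.1 kcal/mol barrier in electronic energy above the minimum at the reactant end of the path at B3LYP-D3(BJ)/def2-SVP in the gas phase. A second check yields a 75.6 kcal/mol barrier in electronic energy above the minimum at the reactant end of the path at ωB97M-V/def2-TZVP//B3LYP-D3(BJ)/def2-SVP in the gas phase. The third functional comes to a 77.4 kcal/mol barrier in electronic energy above the minimum at the reactant end of the path at M06-2X/def2-TZVP//B3LYP-D3(BJ)/def2-SVP in the gas phase. For the height, then, the blind forecast of 45.0 kcal/mol for the barrier in electronic energy above the minimum at the reactant end of the path at M06-2X/def2-TZVP//B3LYP-D3(BJ)/def2-SVP in the gas phase lies 32.4 kcal/mol under the calculated value.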